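What sits at the reacting atoms of `C[CH:3](C)[C@@:9](C)(N)[CH:1]=O>>C[C:3](C)=[C:9](C)N.O=[CH2:1]`? C9 bears a methyl group, an amino group and the aldehyde carbon C1, and it is bonded to C3, which bears two methyl groups and H3.

The steps classed with this one are steps that start from one molecule, taken from two public data sets and computed anew; they share one pattern of bonds with it: a carbon-hydrogen bond forms, a carbon-carbon bond breaks, a carbon-hydrogen bond breaks and a carbon-carbon single bond becomes a double bond. Membership goes by the changing bonds and by which of them share an atom, not by what else the molecule bears; the largest member has 10 non-hydrogen atoms.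

What is the starting molecule? The reactant `C[CH:3](C)[C@@:9](C)(N)[CH:1]=O` is an aldehyde, and C9 is a stereocentre as drawn. C3 with its two methyl groups makes up an isopropyl group on that centre.

Which bonds change, and between which atoms? H3 passes from C3 to C1: C3-H3 breaks and C1-H3 forms. C9-C1 breaks and splits off C1 with its oxygen. C9-C3 rises to a double bond. At the saddle point the reacting atoms C1, H3, C3 and C9 form a ring of four atoms.

What is new in the products? The fragment `C[C:3](C)=[C:9](C)N` is an enamine with a double bond between C3 and C9; C3 now bears two methyl groups, and C9 a methyl group and the amino group. The fragment `[CH2:1]=O` is formaldehyde, and C1 now bears the former H3 as its second hydrogen.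

Barriers from the minimum at the reactant end of the path, in electronic energy, in the gas phase, on geometries optimised at B3LYP-D3(BJ)/def2-SVP.

At B3LYP-D3(BJ)/def2-SVP this step's barrier is 63.7 kcal/mol, at ωB97M-V/def2-TZVP 67.1 kcal/mol: a move by +3.4 kcal/mol. Its class, 309 steps computed alike, has a median of +2.7 kcal/mol for that change, with eight of ten from +0.1 kcal/mol to +5.4 kcal/mol: this step lies inside that span. The barrier at ωB97M-V/def2-TZVP of a next step computed alike is estimated by its barrier at B3LYP-D3(BJ)/def2-SVP with the class's median added, give or take 2.7 kcal/mol: of the steps counted, eight of ten or more bear that out. With nothing added this step's barriers at B3LYP-D3(BJ)/def2-SVP and at ωB97M-V/def2-TZVP lie 3.4 kcal/mol apart; the class's median added gives a sum of 66.4 kcal/mol, 0.7 kcal/mol away: within the allowance. This step is one of the 309 steps counted.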